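I start at the reactant end, with every bond still as drawn. One partner is hydroxide, `[OH-:8]`. The other is the bromide `C[CH:3](C)[CH2:1][Br:6]`. I read its skeleton. C1 is a methylene carbon and carries Br6. C3 is its neighbour. C3 carries two methyl groups and one hydrogen, H3. O8 bears the negative charge.

Now the products. I see water `[OH2:8]`, the alkene `C[C:3](C)=[CH2:1]` and bromide `[Br-:6]`. I go through the bonds one by one. O8-H3 forms. H3-C3 breaks. C1-Br6 breaks. C3-C1 is drawn single on the left and double on the right, so it rises to a double bond. The negative charge starts on oxygen and ends on bromine. The shape of the transition state is anti.

I write down what is open. Where on the path does the transition state lie? How high is it? Does the hydrogen leave its carbon while it binds to oxygen, or are these two separate events? Does the path have one stage or several?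

I fix my conventions before I take any number. Bond orders are Wiberg bond orders in the IAO basis. For the energies, the level is B3LYP-D3(BJ)/ma-def2-SVP (no p functions on hydrogen) in a conductor-like polarizable continuum model of acetonitrile and the energies are given in electronic energy, unless something else is named; a barrier is counted from the complex of the two partners; the geometries were optimised in that medium too.

I begin close to the start of the stretch. There I want the distance from the oxygen to the hydrogen, and the state of the two bonds that must break. The calculation gives this much: 1% into the stretch of the path in which the bonds change, the electronic energy at B3LYP-D3(BJ)/ma-def2-SVP (no p functions on hydrogen) in a conductor-like polarizable continuum model of acetonitrile stands at 1.4 kcal/mol above the complex of the two partners; O8-H3 is 1.96 Å long (bond order 0.08), H3-C3 is 1.12 Å long (0.82), C1-Br6 is 2.03 Å long (0.91).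

Next I need to know where the top is. According to the calculation, the transition state comes at 45% of the stretch of the path in which the bonds change. I go straight there. The same three bonds are what I look at, each with its length and its bond order. At that place, 45% into the stretch of the path in which the bonds change, the electronic energy at B3LYP-D3(BJ)/ma-def2-SVP (no p functions on hydrogen) in a conductor-like polarizable continuum model of acetonitrile stands at 7.4 kcal/mol above the complex of the two partners; O8-H3 is 1.46 Å long (bond order 0.28), H3-C3 is 1.26 Å long (0.57), C1-Br6 is 2.33 Å long (0.56).

How do the two breaking bonds stand against each other at the top? The calculation finds that C1-Br6 and H3-C3 are about equally far along at the transition state. How is the top placed as a whole? Here judged by how far the bond changes have come, the transition state is early.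

One look beyond the top, toward the product end. What is left of the old bonds there, and where is the energy? The calculation shows that 75% into the stretch of the path in which the bonds change, the electronic energy at B3LYP-D3(BJ)/ma-def2-SVP (no p functions on hydrogen) in a conductor-like polarizable continuum model of acetonitrile stands at -14.9 kcal/mol above the complex of the two partners; O8-H3 is 0.99 Å long (bond order 0.75), H3-C3 is 1.84 Å long (0.09), C1-Br6 is 2.59 Å long (0.10).

Now the number of stages. By the calculation, the path has a single stage.

Now the height. For the climb the calculation gives a barrier of 7.4 kcal/mol in electronic energy above the complex of the two partners at B3LYP-D3(BJ)/ma-def2-SVP (no p functions on hydrogen) in a conductor-like polarizable continuum model of acetonitrile. On the same geometries the second method gives a barrier of 8.8 kcal/mol in electronic energy above the complex of the two partners at ωB97M-V/def2-TZVP//B3LYP-D3(BJ)/ma-def2-SVP (no p functions on hydrogen) in a conductor-like polarizable continuum model of acetonitrile.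

One question is left, the one about the hydrogen between its two neighbours. The calculation settles it: along the path H3-C3 and O8-H3 change together.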